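Which bonds change in `C[C:5]#[N+:8][C-:4](c1cccc([N+](=O)[O-])c1)[CH:7]=[CH2:3]>>C[C:5]1=[N:8][C:4](c2cccc([N+](=O)[O-])c2)=[CH:7][CH2:3]1`, and how high is the barrier of this step in two kinds of calculation?

C4, the atom with the formal negative charge, bears a phenyl ring with a nitro group in the meta position, and it is also bonded to N8 and to the vinyl group made up of C7 and C3. N8 carries the formal positive charge and is triple-bonded to C5, and C5 bears a methyl group. C7 bears one hydrogen, and C3 is the methylene end of the vinyl group, with two hydrogens. The step drawn here, read from left to right, is a 1,5-electrocyclisation of a C-vinyl nitrile ylide.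

The atoms C5, N8, C4, C7 and C3 stand in an open chain, with C5 and C3 at its two ends; the methyl group and the aryl ring lie outside that chain. The step joins the two ends of the chain: C5-C3 forms as a new bond. C5-N8 drops from a triple bond to a double bond. C4-C7 rises to a double bond. C7-C3 drops to a single bond. No bond breaks, and no hydrogen moves from one atom to another: C3 has two hydrogens on both sides of the arrow, and C7 has one.

The product `C[C:5]1=[N:8][C:4](c2cccc([N+](=O)[O-])c2)=[CH:7][CH2:3]1` holds a new five-membered ring with one nitrogen in it. C4 keeps its aryl ring and C5 its methyl group, and neither C4 nor N8 bears a formal charge any more.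

Counted from the reactant at its lowest located minimum: electronic energies, gas phase, geometries from B3LYP-D3(BJ)/def2-SVP throughout. At M06-2X/def2-TZVP this step's barrier is 11.7 kcal/mol, at ωB97M-V/def2-TZVP 8.9 kcal/mol: a move by -2.8 kcal/mol. The class's own record, 65 steps computed alike: a median move of -2.8 kcal/mol, eight of ten from -3.2 kcal/mol to -2.6 kcal/mol: this step lies inside that span. The barrier at M06-2X/def2-TZVP with the class's median added came within 0.4 kcal/mol of the barrier at ωB97M-V/def2-TZVP in eight of ten or more of these steps: allow for as much on a next step of the class. For this step the sum is 8.9 kcal/mol and the barrier at ωB97M-V/def2-TZVP 8.9 kcal/mol: 0.0 kcal/mol apart, within the allowance; without the median added the miss is 2.8 kcal/mol; this step is one of the 65 steps counted.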